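Start from the bonds that change in `C#C/N=[CH:2]\[C:3](=O)[NH2:7]>>O=[C:3]=[NH:7].C#CN=[CH2:2]`. As drawn, the reactant is a primary amide whose carbonyl carbon is joined to an imine carbon, and the imine nitrogen carries an ethynyl group. C2-H7 forms, N7-H7 breaks and C3-C2 breaks. The pieces that leave are isocyanic acid and an imine with a methylene end. For the far side of this step, where the path ends, the product molecules lie side by side in one complex.

Atom by atom, the IAO charge, at B3LYP-D3(BJ)/def2-SVP, in e at the reactant end of the path, then at the transition state, then at the product end: H7 0.28, 0.28, 0.14; N7 -0.47, -0.54, -0.48; C3 0.39, 0.46, 0.51; C2 0.02, -0.17, -0.06.

C2 is the imine carbon, bonded in the reactant to the amide carbonyl carbon, to one hydrogen and to the nitrogen that bears the ethynyl group. For this atom the calculation finds that at the transition state C2 is more negative than at the reactant end of the path, by 0.19 e, and than at the product end, by 0.11 e. Signs left aside, there is more charge on the named atoms at the transition state than at the reactant end of the path or at the product end.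

Again reactant end, transition state, product end of the path: the Wiberg orders (IAO basis, at B3LYP-D3(BJ)/def2-SVP) of the bonds that change: C2-H7 0.00, 0.45, 0.93; N7-H7 0.87, 0.32, 0.01; C3-C2 0.97, 0.48, 0.00; C3-N7 1.24, 1.53, 2.00.

N7-H7 is one of the two bonds from the amide nitrogen to hydrogen, and C2-H7 is the new bond that makes the imine carbon a methylene end. H7 crosses a ring of four reacting atoms at the transition state, from N7 over to C2, with C3 as the fourth corner. In the computed bond orders, among the bonds that form or break the one furthest along at the transition state is N7-H7, which breaks, at 64% of its change in bond order; the one least far along is C2-H7, which forms, at 49%. In the mode that belongs to the single imaginary frequency of 1712i cm-1 at the transition state, C2-H7 has the largest share of the stretching of the three forming and breaking bonds: 55%.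

How much does it cost to split the amide group off the imine carbon in this way? The climb to the four-membered transition state comes out as a barrier of 86.4 kcal/mol in electronic energy above the minimum at the reactant end of the path at ωB97M-V/def2-TZVP//B3LYP-D3(BJ)/def2-SVP in the gas phase.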